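Look first at what hangs on the reacting atoms. In the chloro case the reaction is drawn as `Cl[C:7]1=[CH:8][CH:3]=[CH:5]C1.c1coc(C[CH:4]=[O:9])n1>>Cl[C@@:7]12C[C@@H:5]([CH:3]=[CH:8]1)[O:9][C@@H:4]2Cc1ncco1`. The ring partner, `Cl[C:7]1=[CH:8][CH:3]=[CH:5]C1`, is a five-membered carbon ring with two double bonds and one ring methylene. C7 carries the chlorine. C5 stands on the other side of the methylene and carries hydrogen, as do C8 and C3 between them. The other partner, `c1coc(C[CH:4]=[O:9])n1`, is an aldehyde. Its carbon C4 bears one hydrogen and a methylene, and that methylene leads on to a five-membered ring holding oxygen and nitrogen. O9 is the aldehyde oxygen.

Two bonds form in this step. C7-C4 closes between the substituted ring carbon and the aldehyde carbon. C5-O9 closes between the other ring end and the aldehyde oxygen. The remaining bonds shift as drawn: C7-C8 drops to a single bond, C3-C5 drops to a single bond, C8-C3 rises to a double bond, and C4-O9 drops to a single bond. At the transition state the reacting atoms C7, C8, C3, C5, O9 and C4 form a ring of six atoms. In the product, `Cl[C@:7]12[CH:8]=[CH:3][C@H:5](C1)[O:9][C@@H:4]2Cc1ncco1`, the old ring methylene bridges C5 and C7, and C7 now has four bonds to atoms other than hydrogen.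

All four members keep the same aldehyde and change only the group on C7, right on a reacting atom. That is the point a synthetic chemist would look at. The methoxy member, `CO[C:7]1=[CH:8][CH:3]=[CH:5]C1`, joins C7 to an oxygen, and the chloro member joins it to a chlorine. The ethyl member, `CC[C:7]1=[CH:8][CH:3]=[CH:5]C1`, and the methoxycarbonyl member, `COC(=O)[C:7]1=[CH:8][CH:3]=[CH:5]C1`, both join C7 to a carbon. In the ethyl group that carbon is a methylene, and in the methoxycarbonyl group it is a carbonyl carbon. So the drawings give two pairs: a heteroatom on C7, or a carbon on C7.

What would each group do to the barrier? The forecaster reasoned that a carbonyl partner should react best with a diene rich in electrons. The forecaster judged that the chloro group would give the lowest barrier through help from its lone pairs. The forecaster thought that the methoxy group would come second, since its donor strength should be partly wasted on the carbon that bonds to C4. The forecaster expected that the weakly donating ethyl group would come third. The forecaster reasoned that the methoxycarbonyl group would give the highest barrier because it should drain the diene and leave both partners poor in electrons.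

Now for the energies. The level is ωB97M-V/def2-TZVP//B3LYP-D3(BJ)/def2-SVP in the gas phase, the energies are given in electronic energy and a barrier is counted from the separated molecules, unless something else is named. Each member's transition state is the exo one; the endo paths are not compared here. The blind forecast that the barriers would rise in the order the chloro member, the methoxy member, the ethyl member and the methoxycarbonyl member does not hold: in rising order of the barrier in electronic energy above the separated molecules at ωB97M-V/def2-TZVP//B3LYP-D3(BJ)/def2-SVP in the gas phase: the methoxycarbonyl member, 19.0 kcal/mol; the ethyl member, 20.3 kcal/mol, and the chloro member, 20.6 kcal/mol, and the methoxy member, 21.3 kcal/mol, about the same. Across the series that comes to a range of 2.3 kcal/mol between the lowest and the highest value of the barrier in electronic energy above the separated molecules at ωB97M-V/def2-TZVP//B3LYP-D3(BJ)/def2-SVP in the gas phase in the series. The barriers taken straight from the geometry method come with a range of 2.2 kcal/mol between the lowest and the highest value of the barrier in electronic energy above the separated molecules at B3LYP-D3(BJ)/def2-SVP in the gas phase in the series.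

Does the reaction energy change from member to member along with the barrier? In rising order of the reaction energy in electronic energy between the separate, relaxed molecules of the two sides at ωB97M-V/def2-TZVP//B3LYP-D3(BJ)/def2-SVP in the gas phase: the chloro member, -13.7 kcal/mol, and the ethyl member, -13.5 kcal/mol, about the same; the methoxycarbonyl member, -11.7 kcal/mol; the methoxy member, -9.6 kcal/mol.

Next come the transition states themselves. Charges are IAO charges and bond orders are Wiberg bond orders in the IAO basis, at B3LYP-D3(BJ)/def2-SVP. The transition state is central in all four members. In the methoxycarbonyl member the transition state is s-cis, with the oxygen of the non-reacting carbonyl group on the same side of its bond to C7 as the double bond C7-C8.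

How close are the two carbons at the new carbon-carbon bond? With a heteroatom on the ring carbon, the calculation has C7-C4 at 2.01 Å at the transition state of the chloro member and C7-C4 at 1.99 Å at the transition state of the methoxy member. With a carbon there, the optimised structures have C7-C4 at 2.00 Å at the transition state of the ethyl member and C7-C4 at 2.04 Å at the transition state of the methoxycarbonyl member.

How far have the two new bonds come in each member? C7-C4 has made 53% of its change in bond order at the transition state of the chloro member, and C5-O9 has made 40% of its change in bond order. Moving to the oxygen-bearing group, C7-C4 has made 53% of its change in bond order at the transition state of the methoxy member, and C5-O9 has made 42% of its change in bond order. The ethyl group comes next: C7-C4 has made 54% of its change in bond order at the transition state of the ethyl member, and C5-O9 has made 38% of its change in bond order. The computed picture for the methoxycarbonyl group is this: C7-C4 has made 52% of its change in bond order at the transition state of the methoxycarbonyl member, and C5-O9 has made 45% of its change in bond order.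

That leaves the atom that carries the varied group. In rising order of the charge on C7 at the transition state: the methoxycarbonyl member, -0.07 e; the chloro member, -0.02 e; the ethyl member, 0.01 e; the methoxy member, 0.19 e.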